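`O=c1o[cH:4][cH:5][cH:9][cH:8]1.C[C:3](C)=[CH:7]C#N`

The bonds that have to be made, C8-C7 and C4-C3, join the two molecules of `O=c1o[cH:4][cH:5][cH:9][cH:8]1.C[C:3](C)=[CH:7]C#N>>C[C:3]1(C)[C@H:4]2OC(=O)[C@H:8]([CH:9]=[CH:5]2)[C@@H:7]1C#N`. As drawn, from left to right, this step is a Diels-Alder reaction of a 2-pyrone with an alkene. The ring partner is `O=c1o[cH:4][cH:5][cH:9][cH:8]1`, a six-membered lactone of five carbons and one oxygen. Its carbonyl carbon carries no label; it is bonded to the ring oxygen on one side and to C8 on the other. The ring oxygen is bonded to C4, and the chain of C4, C5, C9 and C8 completes the ring, with one hydrogen on each of these four carbons. In the Kekulé drawing, C5-C4 and C8-C9 are the double bonds of this chain, and C9-C5 is the single bond between them. The other molecule is `C[C:3](C)=[CH:7]C#N`, whose one carbon-carbon double bond is C7-C3. C3 carries two methyl groups and no hydrogen; C7 carries one hydrogen and the cyano group. The pairing of the ends is fixed by the labels: C4, bonded to the ring oxygen, is joined to the dimethyl carbon C3, and C8, bonded to the carbonyl carbon, is joined to C7, the carbon with the cyano group. No bond breaks outright. C5-C4 drops to a single bond, C8-C9 drops to a single bond and C7-C3 drops to a single bond, while C9-C5 rises to a double bond. The product, `C[C:3]1(C)[C@H:4]2OC(=O)[C@H:8]([CH:9]=[CH:5]2)[C@@H:7]1C#N`, has a new six-membered carbocycle made of C3, C4, C5, C9, C8 and C7, and the lactone oxygen and carbonyl carbon now form a bridge between C4 and C8. Both barriers count from the separated molecules, at B3LYP-D3(BJ)/def2-SVP in the gas phase, with geometries and harmonic frequencies of that level; in this class two molecules meet at the saddle point. Added here is the change in zero-point energy, the energy that a molecule's vibrations keep even at absolute zero. The barrier goes from 20.0 kcal/mol in electronic energy to 21.5 kcal/mol with zero-point energy: by +1.5 kcal/mol. In the 34 reactions counted for this class the median correction is +1.5 kcal/mol, four in five from +1.3 kcal/mol to +1.7 kcal/mol. What to try on a further reaction of the class: add 1.5 kcal/mol, allow a margin of 0.2 kcal/mol; at least four cases in five stayed inside that. 20.0 kcal/mol plus 1.5 kcal/mol makes 21.5 kcal/mol; computed: 21.5 kcal/mol; the gap, 0.0 kcal/mol, lies inside the margin.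

How often such an estimate holds was counted on some computed cases of the class; for further cases it may hold less often.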